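`O=c1o[cH:8][cH:7][cH:4][cH:6]1.CC/[CH:9]=[CH:2]\C`

Two bonds have to be made, C6-C9 and C8-C2, in `O=c1o[cH:8][cH:7][cH:4][cH:6]1.CC/[CH:9]=[CH:2]\C>>CC[C@@H:9]1[C@H:6]2C(=O)O[C@H:8]([CH:7]=[CH:4]2)[C@@H:2]1C`. The drawing breaks no bond outright, but C9-C2 drops to a single bond, C6-C4 and C7-C8 each drop to a single bond, and C4-C7 rises to a double bond. C6 carries the carbonyl carbon and C8 carries the ring oxygen, while C9 bears the ethyl group and C2 the methyl group. The step drawn here, read from left to right, is a Diels-Alder reaction of a 2-pyrone with an alkene.

A chemist planning this step wants one figure for its barrier, yet the saddle point can be quoted in several ways. How high is it? What happens to that height when the kind of energy changes? And from where does the count start?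

Take the plainest convention as the base: the setting, unless another is named: electronic energy, ωB97M-V/def2-TZVP//B3LYP-D3(BJ)/def2-SVP, the gas phase, with a barrier measured from the separated molecules. For this pair the calculation arrives at a barrier that comes to 20.3 kcal/mol in electronic energy above the separated molecules at ωB97M-V/def2-TZVP//B3LYP-D3(BJ)/def2-SVP in the gas phase.

Now work along the kinds of energy. Next in line is a barrier that comes to 21.8 kcal/mol in electronic energy with zero-point energy above the separated molecules at ωB97M-V/def2-TZVP//B3LYP-D3(BJ)/def2-SVP in the gas phase. Enthalpy brings a barrier that comes to 21.0 kcal/mol in enthalpy above the separated molecules at ωB97M-V/def2-TZVP//B3LYP-D3(BJ)/def2-SVP in the gas phase. The step to free energy gives a barrier that comes to 35.8 kcal/mol in free energy (harmonic, 1 atm) above the separated molecules at ωB97M-V/def2-TZVP//B3LYP-D3(BJ)/def2-SVP in the gas phase. Handling the low modes after Grimme gives a barrier that comes to 35.9 kcal/mol in free energy (low modes after Grimme, 1 atm) above the separated molecules at ωB97M-V/def2-TZVP//B3LYP-D3(BJ)/def2-SVP in the gas phase.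

A standard state is the reference concentration at which each species is counted, and for dissolved molecules that reference is a set concentration in moles per litre. On that footing the harmonic treatment yields a barrier that comes to 33.9 kcal/mol in free energy (harmonic, 1 M) above the separated molecules at ωB97M-V/def2-TZVP//B3LYP-D3(BJ)/def2-SVP in the gas phase. The Grimme treatment on the same footing yields a barrier that comes to 34.0 kcal/mol in free energy (low modes after Grimme, 1 M) above the separated molecules at ωB97M-V/def2-TZVP//B3LYP-D3(BJ)/def2-SVP in the gas phase.

So far the count has started from the separated molecules. The two partners can also form a complex, and the count can start there. From that starting point the calculation has a barrier that comes to 24.3 kcal/mol in electronic energy above the complex of the two partners at ωB97M-V/def2-TZVP//B3LYP-D3(BJ)/def2-SVP in the gas phase. The free energy from the same start comes out as a barrier that comes to 29.9 kcal/mol in free energy (harmonic, 1 M) above the complex of the two partners at ωB97M-V/def2-TZVP//B3LYP-D3(BJ)/def2-SVP in the gas phase. How far apart do the two zeros lie? Counted from the complex of the two partners the barrier in electronic energy at B3LYP-D3(BJ)/def2-SVP in the gas phase is 5.3 kcal/mol higher than counted from the separated molecules. The depth of the complex is no sharp number here: in a double-zeta basis close partners borrow each other's basis functions, and that lowers both the complex and the transition state by a few kcal/mol against the separated molecules.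

Last comes where the step leads. The path shows a -19.1 kcal/mol reaction energy in electronic energy between the minima at the two ends of the path at B3LYP-D3(BJ)/def2-SVP in the gas phase. It also shows a -25.6 kcal/mol reaction energy in electronic energy between the minima at the two ends of the path at ωB97M-V/def2-TZVP//B3LYP-D3(BJ)/def2-SVP in the gas phase.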